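Starting materials, in order: `C[CH2:6][CH2:8][C:7](=O)NN` for the first reaction and `[H]/N=[C:10](/[NH:11]N)[C:12](C)(C)[C:9]#N` for the second reaction. I take these the way I take any scheme at group meeting: left side, right side, then a count of what changed.

The left side of the first reaction is a hydrazide with an unbranched chain. Read from the left, a terminal methyl group sits on C6, C6 is joined to C8, and C8 is joined to the carbonyl carbon C7. C7 carries the carbonyl oxygen and a hydrazine end, a nitrogen that stands on a further nitrogen. H6 is one of the hydrogens on C6.

The left side of the second reaction is built around C12, a carbon with four carbon neighbours: two methyl groups, the cyano carbon C9, and C10. C10 carries a double bond to an imine nitrogen with its own hydrogen, and a single bond to N11. N11 bears one hydrogen and a terminal amino group. Neither starting material has a ring or a formal charge, and each has a nitrogen-nitrogen single bond that stays untouched from left to right.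

On the right of the first reaction stand propene, `C[CH:6]=[CH2:8]`, and formyl hydrazine, `NN[CH:7]=O`. The three-carbon part of the chain has come away from C7 and now ends in a double bond between C6 and C8, with C8 as a methylene end. C7 has kept its oxygen and its nitrogen and has picked up H6. Bond by bond: C7-H6 forms, C6-H6 breaks, C8-C7 breaks, and C8-C6 rises to a double bond. That makes one bond formed, two broken and one raised in order, all in the same step. The reacting atoms C6, H6, C7 and C8 form a ring of four atoms at the transition state. The carbonyl double bond stands on both sides of the drawing, and the hydrazine end stays on C7. What stands on the right and was absent on the left is a carbon-carbon double bond and a hydrogen on the carbonyl carbon. What has gone is the bond that tied the chain to the carbonyl group.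

On the right of the second reaction stand `C[C:12](C)=[C:10]=N`, a ketenimine, and `N#[C:9][NH:11]N`, a hydrazine with a cyano group on it. C12 still carries its two methyl groups and now has a double bond to C10, and C10 keeps its double bond to the imine nitrogen. The cyano group has moved from C12 to N11, and N11 has come away from C10, taking its amino group with it. Bond by bond: N11-C9 forms, C12-C9 breaks, N11-C10 breaks, and C12-C10 rises to a double bond. The reacting atoms N11, C9, C12 and C10 form a ring of four atoms at the transition state. The triple bond of the cyano group stands on both sides of the drawing.

Now the two schemes side by side. Each has one bond formed, two broken and one raised to a carbon-carbon double bond. Each breaks a carbon-carbon single bond, and each has four reacting atoms in its ring. What travels is a lone hydrogen in the first reaction and a whole cyano group in the second reaction. The two differ in much else: the first reaction has a carbonyl group on an unbranched chain, the second reaction an imine, a cyano group and a carbon with four carbon neighbours.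

With the travelling hydrogen set beside the travelling cyano group, one or more of the bonds that form or break in the first reaction end at a hydrogen atom, in the second reaction none does; both start from one molecule and end as more than one; the two are paired because their electronic barriers lie within 5.0 kcal/mol, their heavy atoms within three, they share no molecule and are not of one class. On the hydrazide the hydrogens sit on C6, C8, the terminal methyl group and both nitrogens. C9, C10 and C12 bear no hydrogen, and the hydrogens of that molecule sit on the two methyl groups, the imine nitrogen, N11 and the terminal amino group.

All barriers here stand at ωB97M-V/def2-TZVP on geometries from B3LYP-D3(BJ)/def2-SVP in the gas phase; each barrier is counted from the minimum at the reactant end of the path. Temperature 298.15 K; zero-point and thermal terms from a frequency calculation at B3LYP-D3(BJ)/def2-SVP.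

The barrier of the first reaction, kind by kind, in kcal/mol: 91.8 (electronic energy), 88.2 (with zero-point energy), 87.9 (enthalpy), 89.1 (free energy, harmonic, 1 atm), 88.8 (free energy, low modes after Grimme, 1 M).

The barrier of the second reaction, kind by kind, in kcal/mol: 90.6 (electronic energy), 88.4 (with zero-point energy), 88.1 (enthalpy), 89.2 (free energy, harmonic, 1 atm), 88.9 (free energy, low modes after Grimme, 1 M).

A move of the standard state from 1 atm to 1 M changes neither free-energy barrier: one species goes in and one saddle point comes out in each reaction. Apart from the standard state, the last step moves the first reaction's barrier by about -0.4 and the second's by about -0.3 kcal/mol: the low modes' treatment after Grimme.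

The first reaction's barrier is the higher by 1.2 kcal/mol in electronic energy; in free energy (low modes after Grimme, 1 M) no more than 1.0 kcal/mol lies between the two. Zero-point energy gives -1.4, the step to enthalpy 0.0, the step to free energy +0.1 and the last step 0.0 kcal/mol to the first reaction's barrier less the second's: in sum -1.3 kcal/mol, from +1.2 kcal/mol in electronic energy to -0.1 kcal/mol in free energy (low modes after Grimme, 1 M); a plus raises the first reaction's barrier against the second's. No other step moves the gap as far as zero-point energy does; in 81 of every 100 pairs of this kind (a hydrogen at the changing bonds in one reaction alone; both from one molecule to more than one) chosen as this one is, computed alike, in which one step leads at all, the same step leads. With zero-point energy the first reaction's barrier changes by -3.6 and the second reaction's by -2.2 kcal/mol: the lower step is the first reaction's.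

On the chain of the hydrazide, C6-H6 breaks at C6, the carbon between the terminal methyl group and C8.

As drawn, the first reaction starts with ten bonds to hydrogen, the second with ten. Above 2,500 cm-1 the first reaction has ten modes in the reactant and nine at the saddle point, the second ten and ten; in both the first count equals the number of bonds to hydrogen atoms; in the first reaction one bond to hydrogen breaks, C6-H6, and one such mode is missing at the saddle point; in the second reaction none breaks and none is missing. Of the two zero-point steps the modes above 2,500 cm-1 give -4.3 in the first reaction and -1.1 kcal/mol in the second, the lower in the first reaction; all other modes together give +0.7 in the first and -1.1 kcal/mol in the second. The zero-point step is the lower where a hydrogen is among the atoms whose bonds form or break, as in 82 of 100 pairs of this kind; here every pair of the kind is counted, whichever step leads, and only the two zero-point steps are compared. Stretches of bonds to hydrogen make up the modes above 2,500 cm-1; the first reaction's saddle point has one such stretch fewer than the reactant, that of the bond to hydrogen that breaks, and that stretch's zero-point energy comes off the barrier; of the gap of 3.2 kcal/mol that the modes above 2,500 cm-1 put between the two zero-point steps, all other modes together close 1.8 kcal/mol again.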